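The forecaster thought of a travelling boron the moment it saw this drawing: `CO[B:2](OC)[C@H:6]1[CH:5]=[CH:8][C:7](C(F)F)=[CH:4]1>>CO[B:2](OC)[C@@H:5]1[CH:6]=[CH:4][C:7](C(F)F)=[CH:8]1`. As drawn, from left to right, this step is a [1,5]-sigmatropic shift of a boryl group around a cyclopentadiene ring. The two sides of this step are mirror images of one molecule, which a drawing without stereo marks does not show: the step is degenerate.

Read the drawing atom by atom. The ring has five carbons. Boron, with its two methoxy groups, is bonded to C6 on the left and to C5 on the right, and the difluoromethyl group stays on C7. B2-C6 breaks and B2-C5 forms in the same step. C5-C8 and C7-C4 are drawn double on the left and drop to single bonds, while C6-C4 and C8-C7 rise to double bonds.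

The forecaster pictured a bridged transition state with the boron over the edge between C5 and C6. It expected the boron to interact with both carbons at once. The forecaster reasoned that the vacant p orbital on boron would accept density from the ring while the old bond broke. The forecaster argued that the two methoxy groups would blunt that acceptor ability and should raise the barrier. The forecaster judged that the difluoromethyl group would favour neither C5 nor C6. The forecaster concluded that both ends should have equal energy, so the transition state should be symmetric. The boron should then lie equidistant from C5 and C6 at two stretched partial bonds, and the transition state should be central. The forecaster guessed one figure for the barrier and one for each of the two lengths.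

Now the saddle point itself. The optimised structure comes with a single imaginary frequency of 422i cm-1, and the path runs in one stage.

Start with the bond that breaks. The calculation has B2-C6 measuring 1.60 Å at the reactant end of the path, then B2-C6 measuring 1.82 Å at the transition state. The forecast of 1.95 Å for B2-C6 turned out 0.13 Å too long, which counts as a hit.

Turn to the bond that forms. The product side has B2-C5 measuring 1.60 Å at the product end of the path, and the saddle point has B2-C5 measuring 1.81 Å at the transition state. The forecast of 1.95 Å for B2-C5 turned out 0.14 Å too long, which counts as a hit. B2-C5 at the transition state, 1.81 Å, and B2-C6, 1.82 Å, are about the same.

Next comes the bonding around the ring. The bond orders are of Wiberg's kind, in the IAO basis and the charges are IAO charges, at B3LYP-D3(BJ)/def2-SVP. Around the boron, the calculation finds B2-C5 with a bond order of 0.48 at the transition state and B2-C6 with a bond order of 0.47. The two ring bonds drawn double on the right have C6-C4 with a bond order of 1.33 and C8-C7 with a bond order of 1.41. The two drawn double on the left have C5-C8 with a bond order of 1.32 and C7-C4 with a bond order of 1.41.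

The charges can be read atom by atom. The boron shows B2 with a charge of 0.50 e at the reactant end of the path, then B2 with a charge of 0.51 e at the transition state. The carbon that lets the boron go shows C6 with a charge of -0.27 e at the reactant end of the path, then C6 with a charge of -0.20 e at the transition state. The carbon that receives it shows C5 with a charge of -0.14 e at the reactant end of the path, then C5 with a charge of -0.20 e at the transition state.

How far has the change gone at the saddle point? B2-C5 has made 53% of its change in bond order, and B2-C6 has made 49% of its change in bond order. The two forming and breaking bonds have made 51% of their change in bond order on average. The motion itself can be read from the vibration: of the stretching of the two forming and breaking bonds in the imaginary mode, B2-C5 makes up 49%, and of the stretching of the two forming and breaking bonds in the imaginary mode, B2-C6 makes up 51%. On the position of the saddle point, the blind forecast that the transition state would be central holds: the saddle point is central.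

That leaves the energy of the step. The setting, unless another is named: electronic energy, ωB97M-V/def2-TZVP//B3LYP-D3(BJ)/def2-SVP, the gas phase, with a barrier measured from the reactant at its lowest located minimum. For the step as a whole, the calculation finds a reaction energy of 0.0 kcal/mol at ωB97M-V/def2-TZVP//B3LYP-D3(BJ)/def2-SVP in the gas phase, in electronic energy, between the reactant and the product, each at its lowest located minimum. For the climb, it gives a barrier of 15.6 kcal/mol at ωB97M-V/def2-TZVP//B3LYP-D3(BJ)/def2-SVP in the gas phase, in electronic energy, above the reactant at its lowest located minimum. The blind forecast of 16.0 kcal/mol for the barrier in electronic energy above the reactant at its lowest located minimum at ωB97M-V/def2-TZVP//B3LYP-D3(BJ)/def2-SVP in the gas phase turned out 0.4 kcal/mol too high, which counts as a hit.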